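Question: what barrier does the step `Fc1cccc(-c2cc[c:2]([N+:6]#[C-:3])cc2)c1>>Fc1cccc(-c2cc[c:2]([C:3]#[N:6])cc2)c1` have, how far along the path does its saddle point lie, and how long are the two changing bonds there?

The forecaster could see the structures and the bonds that change, and it could see no number from the calculation. What it had to go on was the connectivity and the two bond changes. On the left of the drawing, the ring carbon C2 is bonded to N6, and N6 is bonded to the terminal carbon C3. N6 carries a formal positive charge and C3 a formal negative charge. On the right, C2 is bonded to C3, and N6 is the terminal atom. The C2-C3 bond forms and the C2-N6 bond breaks, while C3 and N6 stay bonded to each other. The benzene ring that carries the reacting group bears, para to that group, a second benzene ring, and this second ring has a fluorine meta to the link. The step drawn here, read from left to right, is a rearrangement of an isocyanide to a nitrile.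

The forecaster pictured C2 bridging both C3 and N6 at the saddle point. It reasoned that the pi system of the migrating ring could stabilise this bridged arrangement. It thought that the second ring should help slightly by delocalisation. The fluorine was thought to raise the barrier only marginally, since it would pull inductively from a remote meta position. Weighing these points, the forecaster concluded with a single figure for the barrier.

For the geometry, the forecaster expected the two partial bonds to be roughly symmetric. It expected the breaking C2-N6 bond to be stretched from a normal single-bond length. The forecaster argued that the larger size of carbon should keep the forming C2-C3 bond long. The forecaster reasoned that the step should be downhill. It judged that a bridged saddle point with both bonds partly made should be central.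

Now to the calculation, and first to the energy of the step. The level is ωB97M-V/def2-TZVP//B3LYP-D3(BJ)/def2-SVP in the gas phase and the energies are given in enthalpy, unless something else is named; a barrier is counted from the minimum at the reactant end of the path. For the height of this step the calculation gives a barrier of 35.4 kcal/mol in enthalpy above the minimum at the reactant end of the path at ωB97M-V/def2-TZVP//B3LYP-D3(BJ)/def2-SVP in the gas phase. The blind forecast of 36.0 kcal/mol for the barrier in enthalpy above the minimum at the reactant end of the path at ωB97M-V/def2-TZVP//B3LYP-D3(BJ)/def2-SVP in the gas phase was 0.6 kcal/mol too high, which counts as a hit. The step as a whole comes with a reaction energy in enthalpy between the minima at the two ends of the path at ωB97M-V/def2-TZVP//B3LYP-D3(BJ)/def2-SVP in the gas phase that comes to -19.5 kcal/mol.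

Next comes the geometry, beginning with the bond that breaks. The path opens with C2-N6 at 1.38 Å at the reactant end of the path and passes through C2-N6 at 1.79 Å at the transition state. The forecast of 1.80 Å for C2-N6 was 0.01 Å too long, which counts as a hit. For the bond that forms, the path finishes with C2-C3 at 1.43 Å at the product end of the path and passes through C2-C3 at 1.63 Å at the transition state. The forecast of 1.85 Å for C2-C3 was 0.22 Å too long.

The last question concerns the position of the saddle point along the path. Charges are IAO charges and bond orders are Wiberg bond orders in the IAO basis, at B3LYP-D3(BJ)/def2-SVP. In these terms the optimised structure has a C2-C3 bond order of 0.69 at the transition state and a C2-N6 bond order of 0.45. On the nitrogen, the computed charges are -0.10 e on N6 at the reactant end of the path and -0.17 e on N6 at the transition state. The atom C2 carries 0.09 e on C2 at the reactant end of the path and 0.09 e on C2 at the transition state. The atom C3 carries -0.07 e on C3 at the reactant end of the path and -0.07 e on C3 at the transition state. The path runs in one stage. Along that path, C2-C3 stands at 63% of its change in bond order at the transition state, and C2-N6 stands at 59% of its change in bond order. On average the two forming and breaking bonds stand at 61% of their change in bond order, with a synchronicity of 0.97 at the transition state. The blind forecast that the transition state would be central does not hold: this is a late transition state.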